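In `C[C@H:3]1OC[C@H:2]1[OH:8]>>C[CH2:3]OC[CH:2]=[O:8]`, C3-H8 has to be made, and O8-H8 and C3-C2 have to be broken. Steps of two public data sets, computed anew, with the same pattern of forming, breaking and order-changing bonds between the same elements make up its class.

The reactant is a saturated four-membered ring of three carbons and one oxygen, an oxetane with two substituents. Going round the ring, the ring oxygen is bonded to C3 on one side and to an unlabelled methylene carbon on the other; that methylene carbon is bonded to C2, and C2 is bonded directly to C3. C3 carries a methyl group and one hydrogen besides its two ring bonds. C2 carries one hydrogen and the hydroxyl group, whose oxygen is O8 and whose hydrogen is H8. Both C2 and C3 are drawn as stereocentres. No charge is drawn anywhere, and one molecule goes to one molecule with the same atoms, an isomerisation.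

The working atoms are C3, C2, O8 and H8, and at the saddle point these four form a ring of four atoms. The ring oxygen and the methylene carbon are spectators, with their bonds unchanged as drawn. H8 leaves O8 and is taken up by C3, the carbon at the far end of C3-C2 from O8. The break of C3-C2 opens the oxetane, and the product is an open-chain ether. C2-O8 rises to a double bond, giving an aldehyde at C2, and C3 now bears two hydrogens beside its methyl group, an ethyl group on the ether oxygen.

Both barriers are electronic energies in the gas phase, counted from the minimum at the reactant end of the path, on geometries from B3LYP-D3(BJ)/def2-SVP. 80.2 kcal/mol at B3LYP/def2-SVP, 80.2 kcal/mol at B3LYP-D3(BJ)/def2-SVP: this step's barrier moves by 0.0 kcal/mol between the two. Over 194 steps of the class, computed alike, that change has a median of 0.0 kcal/mol; its middle eight tenths run from -0.4 kcal/mol to +0.4 kcal/mol: this step lies inside that span. Between B3LYP/def2-SVP and B3LYP-D3(BJ)/def2-SVP the class's median move is small, 0.0 kcal/mol: on a next step of this class computed alike it is the allowance that counts: 0.4 kcal/mol around the barrier at B3LYP/def2-SVP with the median added, as in eight of ten or more of these steps. On this step itself 80.2 kcal/mol with the median added gives 80.2 kcal/mol, 0.0 kcal/mol from the 80.2 kcal/mol at B3LYP-D3(BJ)/def2-SVP: within that allowance; with nothing added the two barriers lie 0.0 kcal/mol apart; this step is itself among the 194 steps counted.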